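The bonds to be made and broken stand between named atoms in the reaction as drawn: `[H]/N=C\[CH:4]=[O:1].C1[CH2:9][CH:6]1[OH:3]>>[H]/N=C\[CH:4]([OH:1])[CH2:9]C[CH:6]=[O:3]`. What changes in this step is this: a carbon-carbon bond forms, a hydrogen-oxygen bond forms, a carbon-carbon bond breaks, a hydrogen-oxygen bond breaks, a carbon-oxygen single bond becomes a double bond and a carbon-oxygen double bond becomes a single bond; the class of this step holds steps that start from two molecules, taken from a public data set and computed anew, that share one pattern of such changes with it. In the steps of one class the same bonds change and the same ones share an atom; the members have at most 10 non-hydrogen atoms.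

C9-C4 and H3-O1 are the two bonds to make, C6-C9 and O3-H3 the two to break. One molecule, `[H]/N=C\[CH:4]=[O:1]`, is a small aldehyde: C4 carries one hydrogen, a double bond to O1 and a bond to the carbon of an imine, whose nitrogen bears a hydrogen. The other molecule, `[OH:3][CH:6]1C[CH2:9]1`, is cyclopropanol, a three-membered ring of carbons. In it C6 bears one hydrogen and the hydroxyl oxygen O3, with H3 on O3. C9 is a ring methylene carbon, and the third ring carbon is a methylene carbon without a label, bonded to both C6 and C9. On the oxygen side, O3-H3 breaks and H3-O1 forms, which passes H3 from O3 to O1. On the carbon side, C6-C9 breaks and C9-C4 forms, which passes C9 from C6 to C4. C6-O3 rises to a double bond and C4-O1 drops to a single bond. At the saddle point the reacting atoms form a ring of six atoms. The three-membered ring is open in the product, `[H]/N=C\[CH:4]([OH:1])[CH2:9]C[CH:6]=[O:3]`: C4 now bears a hydroxyl group and the new chain, and C6 is a new aldehyde carbon.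

Geometries from B3LYP-D3(BJ)/def2-SVP; on them electronic energies in the gas phase, barriers from the separated molecules. 26.9 kcal/mol at M06-2X/def2-TZVP, 27.7 kcal/mol at ωB97M-V/def2-TZVP: this step's barrier moves by +0.8 kcal/mol between the two. Eight of ten of the 119 steps of its class computed alike show a move between -0.2 kcal/mol and +2.2 kcal/mol, with a median of +1.4 kcal/mol: this step lies inside that span. The class moves by +1.4 kcal/mol in the median, by less than its allowance; on a single step the median may help or not; what carries over to a next step computed alike is the barrier at M06-2X/def2-TZVP plus the class's median, with an allowance of 1.6 kcal/mol, as an estimate of the barrier at ωB97M-V/def2-TZVP: the sum lay that near in eight of ten or more of the steps counted. This step's own barriers, 26.9 kcal/mol at M06-2X/def2-TZVP and 27.7 kcal/mol at ωB97M-V/def2-TZVP, differ by 0.8 kcal/mol; once the median is added the distance is 0.6 kcal/mol (the sum: 28.3 kcal/mol): within the allowance. This step is one of the 119 steps counted.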